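In `CO[C:4]1=[CH:2][CH:6]=[CH:5]C1.C[CH:1]=[O:7]>>CO[C@@:4]12C[C@@H:5]([CH:6]=[CH:2]1)[C@@H:1](C)[O:7]2`, what does it take to make C5-C1 and C4-O7, and how high is the barrier?

As drawn, from left to right, this step is a hetero-Diels-Alder reaction of a diene with a heterodienophile.

Two bonds have to be made, C5-C1 and C4-O7, and no bond has to break outright. Four other bonds change their order: C5-C6 drops to a single bond, C2-C4 drops to a single bond, C1-O7 drops to a single bond, and C6-C2 rises to a double bond.

The diene, `CO[C:4]1=[CH:2][CH:6]=[CH:5]C1`, is a five-membered carbon ring. Its double bonds are C2-C4 and C5-C6, joined through the single bond C6-C2, and the fifth ring atom is an unlabelled methylene carbon that links C4 and C5. The two ends of the diene are C4 and C5. C4 carries the methoxy group and no hydrogen, while C5 carries one hydrogen. The inner carbons, C2 and C6, carry one hydrogen each.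

The heterodienophile is acetaldehyde, `C[CH:1]=[O:7]`. C1 is its carbonyl carbon, bearing a hydrogen and a methyl group, and O7 is its carbonyl oxygen, doubly bonded to C1. The diene end C5 pairs with the carbon C1, and the diene end C4, with its methoxy group, pairs with the oxygen O7.

In the product a new six-membered ring runs through O7, C1, C5, C6, C2 and C4, and the methylene carbon bridges C4 and C5. C4 now bears the methoxy group and O7, and C1 bears O7, C5, its methyl group and its hydrogen.

On geometries from B3LYP-D3(BJ)/def2-SVP throughout: electronic energies in the gas phase, with barriers from the separated molecules. From B3LYP-D3(BJ)/def2-SVP to B3LYP-D3(BJ)/def2-TZVP this step's barrier goes from 12.1 kcal/mol to 15.7 kcal/mol: by +3.6 kcal/mol. Eight of ten of the 638 steps of its class computed alike show a move between +3.0 kcal/mol and +4.9 kcal/mol, with a median of +3.9 kcal/mol: this step lies inside that span. For a next step of this class computed alike: add the class's median to the barrier at B3LYP-D3(BJ)/def2-SVP and allow for 1.0 kcal/mol: so near the sum came to the barrier at B3LYP-D3(BJ)/def2-TZVP in eight of ten or more of these steps. This step's own sum, 16.0 kcal/mol, misses its barrier at B3LYP-D3(BJ)/def2-TZVP by 0.3 kcal/mol: within the allowance.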